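`Clc1ccc(/[CH:5]=[S+:2]/[O-:8])cc1.CS[C:4]#[C:7]C`

A chlorophenyl group and one hydrogen sit on C5 of `Clc1ccc(/[CH:5]=[S+:2]/[O-:8])cc1`. This carbon is joined by a double bond to S2, and S2 carries O8, with a formal positive charge on S2 and a formal negative charge on O8. In `CS[C:4]#[C:7]C` a methylthio group sits on C4 and a methyl group on C7, at the two ends of a triple bond. Either end of this triple bond can meet either end of the chain from C5 to O8, so two products can be drawn, each with a five-membered ring of C4, C7, C5, S2 and O8. On the methylthio-bearing carbon at oxygen path, C5-C7 and O8-C4 form and give `CS[C:4]1=[C:7](C)[C@H:5](c2ccc(Cl)cc2)[S:2][O:8]1`. On the methylthio-bearing carbon at carbon path, C5-C4 and O8-C7 form and give `CS[C:4]1=[C:7](C)[O:8][S:2][C@@H:5]1c1ccc(Cl)cc1`. On both, C5-S2 drops to a single bond and C4-C7 drops to a double bond.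

The forecaster reasoned that the sulfur lone pair of the methylthio group would push electron density onto C7. It reasoned that C4 could carry positive charge, since a sulfur substituent should stabilize an adjacent electron-poor centre. The forecaster reasoned that C5 would be the electrophilic end of the chain and O8 the electron-rich one. The matched pairing should therefore be C7 with C5 and O8 with C4. The other pairing would leave positive character on C7, with only a methyl group to support it. The forecaster expected that the methylthio-bearing carbon at oxygen path would have the lower barrier, and it guessed a figure for the gap between the two barriers.

Barriers are counted from the separated molecules; unless something else is named they are given in electronic energy, in the gas phase, at ωB97M-V/def2-TZVP//B3LYP-D3(BJ)/def2-SVP. The blind forecast that the methylthio-bearing carbon at oxygen path would have the lower barrier does not hold: the barrier in electronic energy above the separated molecules at ωB97M-V/def2-TZVP//B3LYP-D3(BJ)/def2-SVP in the gas phase on the methylthio-bearing carbon at carbon path, 16.4 kcal/mol, is lower than that on the methylthio-bearing carbon at oxygen path, 17.6 kcal/mol. On the size of the gap, the blind forecast of 3.5 kcal/mol for the gap by which the methylthio-bearing carbon at oxygen path would lie below the other, both barriers taken in electronic energy above the separated molecules at ωB97M-V/def2-TZVP//B3LYP-D3(BJ)/def2-SVP in the gas phase, came out 4.7 kcal/mol too large.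

Each path has a transition state in which the reacting atoms form a ring of five atoms. Bond orders are Wiberg bond orders in the IAO basis, at B3LYP-D3(BJ)/def2-SVP. The optimised structure of one saddle point has C5-C7 at 2.06 Å and O8-C4 at 2.55 Å at the transition state of the methylthio-bearing carbon at oxygen path. There, C5-C7 has made 43% of its change in bond order, and O8-C4 has made 17% of its change in bond order. At the transition state of the methylthio-bearing carbon at oxygen path, C5-C7 is further along than O8-C4.

The other saddle point shows C5-C4 at 2.26 Å and O8-C7 at 2.13 Å at the transition state of the methylthio-bearing carbon at carbon path. In this structure, C5-C4 has made 31% of its change in bond order, and O8-C7 has made 27% of its change in bond order. C5-C4 and O8-C7 are about equally far along at the transition state of the methylthio-bearing carbon at carbon path. The transition state is early in both paths.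

Now the two barriers side by side. The barrier in electronic energy above the separated molecules at ωB97M-V/def2-TZVP//B3LYP-D3(BJ)/def2-SVP in the gas phase of the methylthio-bearing carbon at carbon path lies 1.2 kcal/mol below that of the methylthio-bearing carbon at oxygen path. At ωB97M-V/def2-TZVP, the methylthio-bearing carbon at carbon path is favoured over the methylthio-bearing carbon at oxygen path, of the paths computed. Only a minority of the levels tried name the same path.

The two product sides come next. The reaction energy in electronic energy between the separate, relaxed molecules of the two sides at ωB97M-V/def2-TZVP//B3LYP-D3(BJ)/def2-SVP in the gas phase on the methylthio-bearing carbon at oxygen path, -51.9 kcal/mol, is higher than that on the methylthio-bearing carbon at carbon path, -55.4 kcal/mol. A second level stands beside the first, the one used for the geometries. The barrier in electronic energy above the separated molecules at B3LYP-D3(BJ)/def2-SVP in the gas phase on the methylthio-bearing carbon at oxygen path, 6.3 kcal/mol, and that on the methylthio-bearing carbon at carbon path, 7.0 kcal/mol, are about the same.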